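Bonds to make and break in `C/[N+:8]([CH2-:3])=[CH:7]\C#N.CO[C:9](C)=[CH2:6]>>CO[C@@:9]1(C)[CH2:3][N:8](C)[C@H:7](C#N)[CH2:6]1`: C7-C6 forms, C3-C9 forms, C6-C9 drops to a single bond, and no bond breaks outright. The step drawn here, read from left to right, is a 1,3-dipolar cycloaddition of an azomethine ylide to an alkene.

Note to self, the ylide: N8 has the formal positive charge and carries a methyl group. It is drawn with a double bond to C7 and a single bond to C3. C3 is an unsubstituted methylene end with the formal negative charge. C7 has one hydrogen and the cyano group. So the ylide has two carbon ends, C3 and C7, with N8 between them.

Now the alkene: C6 is an unsubstituted methylene end, doubly bonded to C9. C9 has no hydrogen; it carries a methoxy group and a methyl group.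

The pairing is worth writing down. C3, the unsubstituted end of the ylide, bonds to C9, the alkene carbon with the methoxy group. C7, the end with the cyano group, bonds to C6, the unsubstituted end of the alkene.

The product is a pyrrolidine, a saturated ring of five atoms: N8, C3, C9, C6 and C7, with the two new carbon-carbon bonds in the ring. N8 is neutral, with three single bonds, one of them to its methyl group. C7 bears its hydrogen and the cyano group, C9 the methoxy and methyl groups, and C3 and C6 are ring methylenes. C7 and C9 are stereocentres as drawn.

Barriers from the separated molecules, in electronic energy, in the gas phase, on geometries optimised at B3LYP-D3(BJ)/def2-SVP. -8.6 kcal/mol: by so much this step's barrier moves from B3LYP/def2-SVP, 16.1 kcal/mol, to B3LYP-D3(BJ)/def2-SVP, 7.5 kcal/mol. Eight of ten of the 61 steps of its class computed alike show a move between -10.1 kcal/mol and -7.9 kcal/mol, with a median of -9.1 kcal/mol: this step lies inside that span. The barrier at B3LYP/def2-SVP with the class's median added came within 1.2 kcal/mol of the barrier at B3LYP-D3(BJ)/def2-SVP in eight of ten or more of these steps: allow for as much on a next step of the class. For this step the sum is 7.0 kcal/mol and the barrier at B3LYP-D3(BJ)/def2-SVP 7.5 kcal/mol: 0.5 kcal/mol apart, within the allowance.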